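A: Take `C=[C:1]([CH2:5][OH:4])[C:8](C)=[C:6]=[NH:10]` as drawn. C1 carries a terminal methylene and the hydroxymethyl carbon C5, and C5 carries O4, which bears the hydroxyl hydrogen H4. C1 is also joined to a methyl-bearing carbon, C8. From C8 a cumulated chain runs on through C6 to N10, with double bonds on both sides of C6, and N10 bears one hydrogen of its own.

B: So what can break, and where can the pieces go?

A: C5-C1 breaks on both paths. They part over where C5 and H4 end up. Path 2 is `C=[C:1]([C:8](C)=[C:6]=N)[CH2:5]O>>[H]/N=[C:6](\[C:8](C)=[C:1]=C)[CH2:5]O`. C5 moves from C1 to C6: C5-C6 forms and C5-C1 breaks. C1-C8 rises to a double bond and C8-C6 drops to a single bond. The hydroxyl group stays whole. At the transition state the reacting atoms form a ring of four atoms.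

B: And path 1?

A: Path 1 is `C=[C:1](C(C)=[C:6]=[NH:10])[CH2:5][OH:4]>>[O:4]=[CH2:5].C=[C:1]1C(C)=[C:6]1[NH2:10]`. Here O4-H4 breaks and N10-H4 forms, while C1-C6 forms and C5-C1 breaks. C5-O4 rises to a double bond and N10-C6 drops to a single bond. The products are formaldehyde, `C=O`, and `C=C1C(C)=C1N`, whose ring holds three carbons. At the transition state the reacting atoms form a ring of six atoms.

B: What would one expect from the structures alone?

A: The forecaster reasoned that path 1 would couple all its bond changes in one closed loop. It expected the electrophilic C6 to welcome C1 and the basic nitrogen to welcome the proton. The forecaster argued that a shift of C5 across the intervening carbon would be orbital-disfavoured. No hydrogen transfer would assist that shift, and no ring closure would compensate. The forecaster expected that path 1 would have the lower barrier. It also guessed the width of the gap. For the energies, unless something else is named, an energy here is an electronic energy at ωB97M-V/def2-TZVP on geometries from B3LYP-D3(BJ)/def2-SVP in the gas phase, and a barrier is counted from the minimum at the reactant end of the path. The blind forecast that path 1 would have the lower barrier holds: the barrier in electronic energy above the minimum at the reactant end of the path at ωB97M-V/def2-TZVP//B3LYP-D3(BJ)/def2-SVP in the gas phase on path 1, 80.3 kcal/mol, is lower than that on path 2, 86.2 kcal/mol. As to the width of the separation, the blind forecast of 12.0 kcal/mol for the gap by which path 1 would lie below the other, both barriers taken in electronic energy above the minimum at the reactant end of the path at ωB97M-V/def2-TZVP//B3LYP-D3(BJ)/def2-SVP in the gas phase, came out 6.1 kcal/mol too large.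

B: What do the two saddle points look like?

A: The optimised saddle point of path 2 has 2.22 Å for C5-C6 and 2.25 Å for C5-C1 at the transition state of path 2. That of path 1 has 1.88 Å for C1-C6 and 1.14 Å for N10-H4 and 2.21 Å for C5-C1 and 1.37 Å for O4-H4 at the transition state of path 1.

B: Where does that leave the pair?

A: Path 1 is favoured over path 2, of the paths computed. In the calculation, the barrier in electronic energy above the minimum at the reactant end of the path at ωB97M-V/def2-TZVP//B3LYP-D3(BJ)/def2-SVP in the gas phase of path 2 lies 5.9 kcal/mol above that of path 1.

B: What sets the two saddle points apart? How far has each bond come?

A: On that measure, bond orders are Wiberg bond orders in the IAO basis, at B3LYP-D3(BJ)/def2-SVP. On average the two forming and breaking bonds stand at 50% of their change in bond order at the transition state of path 2, while on average the four forming and breaking bonds stand at 61% of their change in bond order at the transition state of path 1. The transition state of path 2 is central, and the transition state of path 1 is late.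

B: And how evenly do the bonds move on each path?

A: The synchronicity at the transition state of path 2, 0.72, is smaller than that at the transition state of path 1, 0.89. On path 2, C5-C1 is further along than C5-C6 at the transition state of path 2.

B: Take path 1 bond by bond, with C1-C6 as the yardstick.

A: At the transition state of path 1, N10-H4 is further along than C1-C6. Likewise, O4-H4 is further along than C1-C6 at the transition state of path 1. At the transition state of path 1, C1-C6 is less advanced than C5-C1. The two bonds to the moving hydrogen stand as a pair: O4-H4 and N10-H4 are about equally far along at the transition state of path 1.

B: What about the far ends of the two paths?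

A: Between the two ends of each path, the reaction energy in electronic energy between the minima at the two ends of the path at ωB97M-V/def2-TZVP//B3LYP-D3(BJ)/def2-SVP in the gas phase on path 1, 32.7 kcal/mol, is higher than that on path 2, -0.9 kcal/mol.

B: And the barriers at the level of the geometries?

A: Path 2 has a barrier of 79.7 kcal/mol in electronic energy above the minimum at the reactant end of the path at B3LYP-D3(BJ)/def2-SVP in the gas phase on path 2. Path 1 has a barrier of 74.5 kcal/mol in electronic energy above the minimum at the reactant end of the path at B3LYP-D3(BJ)/def2-SVP in the gas phase on path 1.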